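`CCC(=O)[C:9]1=[C:1](c2ccccc2)[CH2:7][C:4](=[O:3])[CH2:8]1`

We change one group and nothing else: the propanoyl group on C9 of `CCC(=O)C1=C(c2ccccc2)CC(=O)C1` is replaced by a formyl group in `O=CC1=C(c2ccccc2)CC(=O)C1`. Each starting molecule is a five-membered ring with one carbonyl group in it and a phenyl group on the ring's double bond.

Let us draw the propanoyl case on the board: `CCC(=O)[C:9]1=[C:1](c2ccccc2)[CH2:7][C:4](=[O:3])[CH2:8]1>>CCC(=O)[C:9]([C:1](c1ccccc1)=[CH2:7])=[CH2:8].[C-:4]#[O+:3]`. Reading across the arrow, C7-C4 and C8-C4 break, and C4 and O3 leave as carbon monoxide. C7-C1 and C9-C8 rise to double bonds, C4-O3 rises to a triple bond, C1-C9 drops to a single bond, and the diene `C=C(C(=C)c1ccccc1)C(=O)CC` stays behind.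

Where does the varied group sit relative to all this? C9 keeps its neighbours and gains a double bond to C8. C8 is one of the two carbons that lose their bond to C4, and it stands directly beside the group. C7, the other such carbon, is two bonds from C9, by way of C1.

That leaves us some questions. Does the change at C9 touch the barrier at all? Does it reach C8-C4, the breaking bond beside it, or C7-C4, the one reached through C1? And where does the step end for each member?

We need a convention for the energies: energies are given in electronic energy at ωB97M-V/def2-TZVP//B3LYP-D3(BJ)/def2-SVP in the gas phase, unless something else is named, and a barrier is counted from the reactant at its lowest located minimum. For the barrier of this pair, going from the propanoyl member to the formyl member raises the barrier in electronic energy above the reactant at its lowest located minimum at ωB97M-V/def2-TZVP//B3LYP-D3(BJ)/def2-SVP in the gas phase by 1.1 kcal/mol, from 55.1 kcal/mol to 56.2 kcal/mol.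

Now we look at the two saddle points, beginning beside the changed group. The propanoyl member shows C8-C4 at 2.09 Å at the transition state of the propanoyl member, and the formyl member shows C8-C4 at 2.06 Å at the transition state of the formyl member.

What about the other breaking bond? In the calculation, C7-C4 at the transition state of the propanoyl member, 2.18 Å, is shorter than that bond at the transition state of the formyl member, 2.26 Å.

Let us set the two bonds against each other inside each member. For the first structure on the board, C7-C4 at the transition state of the propanoyl member, 2.18 Å, is longer than C8-C4, 2.09 Å. For the second, C8-C4 at the transition state of the formyl member, 2.06 Å, is shorter than C7-C4, 2.26 Å.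

How far have these bonds come in terms of bond order? Here the bond orders are of Wiberg's kind, in the IAO basis, at B3LYP-D3(BJ)/def2-SVP. Across the pair, the mean share of their change in bond order that the two breaking bonds have made at the transition state of the propanoyl member, 60%, and that at the transition state of the formyl member, 61%, are about the same.

How evenly do the two bonds change? The propanoyl member has a synchronicity of 0.95 at the transition state of the propanoyl member, and the formyl member has a synchronicity of 0.90 at the transition state of the formyl member.

Where along the path does each saddle point stand? Here the transition state of the propanoyl member is central, and the transition state of the formyl member is late.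

Now we go to the far side of the arrow, with the diene and carbon monoxide apart. The calculation has the reaction energy in electronic energy between the separate, relaxed molecules of the two sides at ωB97M-V/def2-TZVP//B3LYP-D3(BJ)/def2-SVP in the gas phase for the propanoyl member, 26.1 kcal/mol, is lower than that for the formyl member, 28.0 kcal/mol.

Does a bond distance at the transition state go along with the barrier in this pair?

In this pair the lower barrier in electronic energy above the reactant at its lowest located minimum at ωB97M-V/def2-TZVP//B3LYP-D3(BJ)/def2-SVP in the gas phase goes with the shorter C7-C4 distance at the transition state.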